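The task is to follow the reaction `N#Cc1ccc([N:8]=[N+:9]=[N-:3])cc1.CCO[C:6]#[CH:4]>>CCO[c:6]1[n:8](-c2ccc(C#N)cc2)[n:9][n:3][cH:4]1` along its path and to say where its transition state lies.

The azide `N#Cc1ccc([N:8]=[N+:9]=[N-:3])cc1` is a chain of three nitrogen atoms. N8 is the nitrogen bonded to the benzene ring, and that ring carries a cyano group para to N8. N9 is the central nitrogen, with the formal positive charge, and N3 is the terminal nitrogen, with the formal negative charge. The alkyne `CCO[C:6]#[CH:4]` has two carbon atoms joined by the triple bond. C6 carries the ethoxy group through its oxygen, and C4 carries a hydrogen atom. Each partner thus has one substituent, on N8 and on C6.

Two bonds form as drawn: N8-C6 and N3-C4. Each new bond joins an end of the nitrogen chain to an end of the alkyne: the nitrogen with the aryl group meets the carbon with the ethoxy group, and the terminal nitrogen meets the carbon with the hydrogen. N9 gets neither of the new bonds. The cyano group, the benzene ring and the ethyl part of the ethoxy group stand outside the bonds that change as drawn.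

The product `CCO[c:6]1[cH:4][n:3][n:9][n:8]1-c1ccc(C#N)cc1` holds a five-membered ring of three nitrogen atoms and two carbon atoms. In that ring, N8 stands next to C6, and C4 keeps its hydrogen.

As drawn, from left to right, this step is a 1,3-dipolar cycloaddition of an azide to an alkyne.

Energies and bond orders come in from here on, and both need their definitions. Unless something else is named, an energy here is an electronic energy at B3LYP-D3(BJ)/def2-SVP in the gas phase and a barrier is counted from the complex of the two partners. The charges are IAO charges and the bond orders are of Wiberg's kind, in the IAO basis. The path runs in one stage.

On the climb, the atoms to read are N8 and C6 on one side and N3 and C4 on the other. At 26% of the stretch of the path in which the bonds change, the electronic energy at B3LYP-D3(BJ)/def2-SVP in the gas phase is 19.0 kcal/mol above the complex of the two partners, with N8-C6 at 2.25 Å (bond order 0.20), N3-C4 at 2.22 Å (0.25).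

Where does the transition state lie? The transition state is reached at 29% of the stretch of the path in which the bonds change.

How far have the bond changes come there? Judged by how far the bond changes have come at the transition state, 21% on average (under 40% early, over 60% late), the transition state is early; the per cent of the stretch says where it lies on the way, which is another measure.

How high is the barrier to that transition state? The calculation gives a barrier that comes to 19.1 kcal/mol in electronic energy above the complex of the two partners at B3LYP-D3(BJ)/def2-SVP in the gas phase. Beside it stands a barrier that comes to 23.9 kcal/mol in electronic energy above the complex of the two partners at ωB97M-V/def2-TZVP//B3LYP-D3(BJ)/def2-SVP in the gas phase.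

On the way down, the same four atoms, N8, C6, N3 and C4, are the ones to read. At 51% of the stretch of the path in which the bonds change, the electronic energy at B3LYP-D3(BJ)/def2-SVP in the gas phase is 11.1 kcal/mol above the complex of the two partners, with N8-C6 at 2.03 Å (bond order 0.49), N3-C4 at 1.88 Å (0.65). At 51% of that stretch the path is not yet at its end: the energy there lies 79.5 kcal/mol above the minimum at the product end of the path. The step has a reaction energy that comes to -68.4 kcal/mol in electronic energy between the minima at the two ends of the path at B3LYP-D3(BJ)/def2-SVP in the gas phase.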